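The reactant `ON1[CH:4]=[N:9][N:6]=[CH:8]C1` is a six-membered ring. A nitrogen atom that bears a hydroxyl group sits next to C4 on one side and next to a methylene carbon on the other, and that methylene carbon is bonded to C8. Between C4 and C8 runs the chain of the reacting atoms: C4 is doubly bonded to N9, N9 is singly bonded to N6, and N6 is doubly bonded to C8. C4 and C8 each carry one hydrogen atom.

Which bonds must change to reach `ON1C[CH:8]2[N:6]=[N:9][CH:4]21`? C4-C8 forms across the ring. C4-N9 drops to a single bond, C8-N6 drops to a single bond, and N9-N6 rises to a double bond. In the product as drawn, two four-membered rings share the new bond.

What would one expect from these structures alone? The forecaster reasoned that the tether of the ring would deny the two carbon ends the twisting motion that such a closure wants. It reasoned that the path would therefore have to pass through a poorly bonded region, and that this should make the barrier high. The forecaster judged the bicyclic product to be costly in energy, so it expected a transition state that looks like the product. It thought that the ring gives up no special stabilisation of its own on closing, and that this should keep the barrier from going higher still. The forecaster argued that the double bonds would rearrange along with the making of the single new bond, so the path should run smoothly without a pause.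

Two conventions are needed for the walk along the path: unless something else is named, an energy here is an electronic energy at B3LYP-D3(BJ)/def2-SVP in the gas phase, and a barrier is counted from the minimum at the reactant end of the path, and bond orders are Wiberg bond orders in the IAO basis and charges are IAO charges.

Where do the two carbon atoms stand at the start of the stretch? In the calculation, at 1% of the stretch of the path in which the bonds change the electronic energy at B3LYP-D3(BJ)/def2-SVP in the gas phase is 72.0 kcal/mol above the minimum at the reactant end of the path, with C4-C8 at 2.22 Å (bond order 0.11).

The place to look at next is the top of the profile, again with an eye on the distance between the two carbon atoms. There, at 52% of that stretch the energy is 81.8 kcal/mol, with C4-C8 at 1.94 Å (bond order 0.48).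

Where does the transition state lie? The transition state lies at 52% of the stretch of the path in which the bonds change. On its position, the blind forecast that the transition state would be late does not hold: judged by how far the bond changes have come, the transition state is central.

How is the path divided? The forecast that the path would run in one stage holds: the path has a single stage.

How high is the climb? The path's own top corresponds to an 81.8 kcal/mol barrier in electronic energy above the minimum at the reactant end of the path at B3LYP-D3(BJ)/def2-SVP in the gas phase. A single-point energy on the same geometries yields a 75.4 kcal/mol barrier in electronic energy above the minimum at the reactant end of the path at ωB97M-V/def2-TZVP//B3LYP-D3(BJ)/def2-SVP in the gas phase. As for the height, the blind forecast of 55.0 kcal/mol for the barrier in electronic energy above the minimum at the reactant end of the path at B3LYP-D3(BJ)/def2-SVP in the gas phase lies 26.8 kcal/mol under the calculated value.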